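Bonds to make and break, by atom label, come straight off the drawing: `C[c:4]1nc[cH:8][n:5][n:9]1.COB(OC)[C:1]#[CH:6]>>COB(OC)[c:1]1[c:4](C)nc[cH:8][cH:6]1.[N:5]#[N:9]`. As drawn, from left to right, this step is a Diels-Alder reaction of a triazine or pyridazine with an alkyne in which dinitrogen leaves in the same kinetic step. From the saddle point the path followed at this level leads down to the aromatic ring and dinitrogen and passes the bicyclic adduct's geometry without stopping at a minimum. C4-C1 and C8-C6 are the two new bonds on the product side, and C4-N9 and N5-C8 are the two that are gone. On the left, `C[c:4]1nc[cH:8][n:5][n:9]1` is a triazine, a six-membered ring with three nitrogens. C4 bears its methyl group and is bonded to N9 and to a ring nitrogen with no label. C8 bears a hydrogen and is bonded to N5, and N5 is bonded to N9. The alkyne `[CH:6]#[C:1]B(OC)OC` has a boron atom with two methoxy groups on C1 and a hydrogen on C6. On the right, `COB(OC)[c:1]1[cH:6][cH:8]cn[c:4]1C` is a pyridine, a six-membered ring with one nitrogen. Its ring holds C1 and C6 from the alkyne, and the boron group on C1 stands right next to the methyl group on C4. The other product, `[N:5]#[N:9]`, is dinitrogen, made up of N5 and N9. N9-N5, a ring bond in the triazine, is the triple bond of dinitrogen. C1-C6, the triple bond of the alkyne, is a ring bond of the pyridine. Both levels are run on one set of geometries, from B3LYP-D3(BJ)/def2-SVP; the comparison is of electronic energies in the gas phase; a reaction energy is the difference between the separate, relaxed molecules of the two sides. For this step the calculation gives a reaction energy of -90.4 kcal/mol at B3LYP-D3(BJ)/def2-SVP and of -92.1 kcal/mol at ωB97M-V/def2-TZVP: a shift of -1.7 kcal/mol. Among the 156 steps counted for this class, the median shift is -2.1 kcal/mol, with eight of ten between -3.2 kcal/mol and -1.1 kcal/mol; this step is among those counted and lies inside that span. With a further step of this class in hand, the reaction energy at ωB97M-V/def2-TZVP is estimated as the one at B3LYP-D3(BJ)/def2-SVP less 2.1 kcal/mol; the margin is 1.1 kcal/mol, that span's farthest reach from its median; it is the shift's spread that the margin measures: how near either level comes to the true value is another matter. On this step: -90.4 kcal/mol less 2.1 kcal/mol gives -92.5 kcal/mol, where ωB97M-V/def2-TZVP gives -92.1 kcal/mol; 0.4 kcal/mol apart, inside the margin.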